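`C[CH:1]=O.[H]/[N:4]=[N:7]/[N:8]=[CH2:2]`

I start with the bonds. C1-H1 breaks. H1-N8 forms. C1-N7 forms. That is the whole list of bonds made and broken as drawn.

Now the molecules. One is `C[CH:1]=O`, where C1 is the carbonyl carbon and H1 is the hydrogen on it. The other is `[H]/[N:4]=[N:7]/[N:8]=[CH2:2]`, a chain that runs from N4 through N7 and N8 to the methylene end C2. In it, N7 and N8 are direct neighbours.

I commit to the picture. C1 gives up its hydrogen and attaches to N7. The hydrogen goes to the neighbouring nitrogen, N8. The acetyl group stays whole and ends up on N7. The product is `[H]/[N:4]=[N+:7](/[NH:8][CH2-:2])[C:1](C)=O`. As drawn, N7 now bears a positive formal charge and C2 a negative one. C2 has become a carbon with a lone pair, singly bonded to N8. N4 keeps its own hydrogen and its drawn double bond to N7.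

All of this happens in the same step, through one saddle point. That saddle point, like the minima on both sides, was optimised at B3LYP-D3(BJ)/def2-SVP in the gas phase. The remaining levels are single points on those structures.

What is open? How high is the barrier for this step? What does each of the levels say about it? By how much does each differ from the level of the geometries?

I need an energy convention now: what follows is electronic energy at B3LYP-D3(BJ)/def2-SVP in the gas phase wherever nothing else is named, with each barrier counted from the separated molecules.

Barriers next, level by level: with the saddle point and the minima on both sides kept as optimised at B3LYP-D3(BJ)/def2-SVP, the barrier in electronic energy above the separated molecules in the gas phase comes to 45.0 kcal/mol at B3LYP-D3(BJ)/def2-SVP, 49.9 kcal/mol at B3LYP/def2-SVP, 55.0 kcal/mol at M06-2X/def2-TZVP and 58.5 kcal/mol at ωB97M-V/def2-TZVP.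

Then the shifts, in the same order of levels. I take the one without the added correction term at the start: in electronic energy in the gas phase, the change from B3LYP-D3(BJ)/def2-SVP to B3LYP/def2-SVP//B3LYP-D3(BJ)/def2-SVP raises the barrier, counted from the separated molecules, by 4.9 kcal/mol. Next level: in electronic energy in the gas phase, the change from B3LYP-D3(BJ)/def2-SVP to M06-2X/def2-TZVP//B3LYP-D3(BJ)/def2-SVP raises the barrier, counted from the separated molecules, by 10.0 kcal/mol. One level remains: in electronic energy in the gas phase, the change from B3LYP-D3(BJ)/def2-SVP to ωB97M-V/def2-TZVP//B3LYP-D3(BJ)/def2-SVP raises the barrier, counted from the separated molecules, by 13.5 kcal/mol.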